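Student: How does `CC/C(O)=C(/N)O` manage to expel methane, and what does each bond do along the way?

Start with what the drawing shows. In the labelled form, `N/[C:8]([OH:6])=[C:5](\O)[CH2:7][CH3:1]`, the carbon C8 carries an amino group and the hydroxyl oxygen O6, whose hydrogen is H6. C8 is double-bonded to C5, which bears a second hydroxyl group and the methylene carbon C7. C7 in turn holds the methyl carbon C1. The products are `[CH2:7]=[C:5](O)[C:8](N)=[O:6]` and `[CH4:1]`. To get there, C1-H6 forms, O6-H6 breaks and C7-C1 breaks. In the drawn structures C8-O6 rises to a double bond, C8-C5 drops to a single bond, and C7-C5 rises to a double bond. The reacting atoms O6, C8, C5, C7, C1 and H6 make up a ring of six atoms at the transition state.

What would one expect from the structures alone? The forecaster reasoned that all the changes pass through one cyclic arrangement, so the path should run in a single stage with no intermediate. The forecaster argued that the bond between C7 and C1 joins two plain alkyl carbons (a mistake, since C7 is allylic), and that a methyl carbon should be a poor acceptor for a hydrogen. It reasoned that the new carbonyl beside nitrogen would give some pull, yet it expected the barrier to lie well above those of ordinary hydrogen shifts through such rings. On the sequence, the forecaster thought the hydrogen transfer from oxygen would be the softer motion, so that C1-H6 should change before C7-C1. On position, the forecaster judged that the carbon-carbon stretch would already be needed for the hydrogen to cross, and it expected the transition state to be central.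

Now walk the path. Two conventions come ahead of any number: by bond order is meant the Wiberg bond order in the IAO basis, and what follows is electronic energy at B3LYP-D3(BJ)/def2-SVP in the gas phase wherever nothing else is named, with each barrier counted from the minimum at the reactant end of the path.

On the way up, look at the distance from the methyl carbon to its methylene neighbour and at where H6 stands between O6 and C1: 26% into the stretch of the path in which the bonds change, the electronic energy at B3LYP-D3(BJ)/def2-SVP in the gas phase stands at 36.8 kcal/mol above the minimum at the reactant end of the path; C1-H6 is 1.78 Å long (bond order 0.08), O6-H6 is 0.98 Å long (0.76), C7-C1 is 1.99 Å long (0.82).

Next, find the top. In the calculation, the transition state lies at 56% of the stretch of the path in which the bonds change. Concerning that position, the blind forecast that the transition state would be central holds: judged by how far the bond changes have come, the transition state is central. At the same spot, C7-C1 is further along than C1-H6 at the transition state, while O6-H6 and C1-H6 are about equally far along at the transition state.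

How high is the top? The path's own level yields a 51.2 kcal/mol barrier in electronic energy above the minimum at the reactant end of the path at B3LYP-D3(BJ)/def2-SVP in the gas phase. A single-point energy on the same geometries leads to a 57.4 kcal/mol barrier in electronic energy above the minimum at the reactant end of the path at ωB97M-V/def2-TZVP//B3LYP-D3(BJ)/def2-SVP in the gas phase. As to the height, the blind forecast of 55.0 kcal/mol for the barrier in electronic energy above the minimum at the reactant end of the path at B3LYP-D3(BJ)/def2-SVP in the gas phase came out 3.8 kcal/mol too high.

Which bond moves when? For the carbon-carbon bond, C7-C1 reaches half of its change at 52% of the stretch of the path in which the bonds change; for the new bond to hydrogen, C1-H6 reaches half of its change at 60% of that stretch. On the matter of sequence, the blind forecast that C1-H6 would change before C7-C1 along the path has the numbers leaning against it: they put C7-C1 ahead, though not by enough on every measure for a firm call.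

Then go on toward the product end, and look at whether H6 now belongs to the methyl carbon and how distant methane is from C7: 97% into the stretch of the path in which the bonds change, the electronic energy at B3LYP-D3(BJ)/def2-SVP in the gas phase stands at 11.9 kcal/mol above the minimum at the reactant end of the path; C1-H6 is 1.08 Å long (bond order 0.89), O6-H6 is 1.74 Å long (0.06), C7-C1 is 2.54 Å long (0.03).

One question remains, that of the profile's shape. The blind forecast that the path would run in one stage holds: the path has a single stage.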